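Look first at what sits on the reacting atoms. The chain in `C/[CH:8]=[CH:4]/[CH:5]=[CH:3]/C` carries a methyl group at each end, one on C3 and one on C8. The aldehyde `FC[CH:7]=[O:6]` has a fluoromethyl group on its carbonyl carbon C7, and O6 is the carbonyl oxygen. The whole step is drawn as `C/[CH:8]=[CH:4]/[CH:5]=[CH:3]/C.FC[CH:7]=[O:6]>>C[C@H:8]1[CH:4]=[CH:5][C@@H:3](C)[O:6][C@@H:7]1CF`. Two bonds form, C8-C7 and C3-O6. C4-C5 rises to a double bond, while C8-C4, C5-C3 and C7-O6 each drop to a single bond. The step drawn here, read from left to right, is a hetero-Diels-Alder reaction of a diene with a heterodienophile. The calculation follows the exo path, where the reacting atoms form a ring of six atoms at the transition state.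

From the structures alone, one would expect the aldehyde to be a poor partner for a diene. The forecaster reasoned that the strong, polarized carbon-oxygen pi bond would demand real thermal forcing. It thought the fluoromethyl group would trim the barrier somewhat by pulling electron density from C7. The methyl groups on C3 and C8 should get in the way at both new bonds, and the diene would have to pay a small price to reach its reactive shape. The forecaster judged these effects against each other to reach a figure for the barrier. For the reaction energy, the forecaster argued that two pi bonds would be traded for two sigma bonds. It thought the loss of the strong carbonyl pi bond would keep the energy released well below that of an all-carbon case. The two methyl groups should cost a little more in the finished ring.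

Now to the calculation. The setting, unless another is named: electronic energy, ωB97M-V/def2-TZVP//B3LYP-D3(BJ)/def2-SVP, the gas phase, with a barrier measured from the separated molecules. The saddle point of this step shows a barrier that comes to 23.3 kcal/mol in electronic energy above the separated molecules at ωB97M-V/def2-TZVP//B3LYP-D3(BJ)/def2-SVP in the gas phase. The blind forecast of 28.0 kcal/mol for the barrier in electronic energy above the separated molecules at ωB97M-V/def2-TZVP//B3LYP-D3(BJ)/def2-SVP in the gas phase lies 4.7 kcal/mol over the calculated value.

Zero-point energy is the vibrational energy that a molecule keeps even at absolute zero. With that term counted, the step has a barrier that comes to 25.8 kcal/mol in electronic energy with zero-point energy above the separated molecules at ωB97M-V/def2-TZVP//B3LYP-D3(BJ)/def2-SVP in the gas phase. Enthalpy comes next, with a barrier that comes to 24.6 kcal/mol in enthalpy above the separated molecules at ωB97M-V/def2-TZVP//B3LYP-D3(BJ)/def2-SVP in the gas phase. The step then shows a barrier that comes to 38.7 kcal/mol in free energy (harmonic, 1 atm) above the separated molecules at ωB97M-V/def2-TZVP//B3LYP-D3(BJ)/def2-SVP in the gas phase. The treatment of the low modes brings a barrier that comes to 39.0 kcal/mol in free energy (low modes after Grimme, 1 atm) above the separated molecules at ωB97M-V/def2-TZVP//B3LYP-D3(BJ)/def2-SVP in the gas phase. The standard state is the final thing to vary, and here the step has a barrier that comes to 36.8 kcal/mol in free energy (harmonic, 1 M) above the separated molecules at ωB97M-V/def2-TZVP//B3LYP-D3(BJ)/def2-SVP in the gas phase. The same switch with the low modes treated as before gives a barrier that comes to 37.1 kcal/mol in free energy (low modes after Grimme, 1 M) above the separated molecules at ωB97M-V/def2-TZVP//B3LYP-D3(BJ)/def2-SVP in the gas phase.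

Where does the step lead? The geometry method gives a -23.4 kcal/mol reaction energy in electronic energy between the minima at the two ends of the path at B3LYP-D3(BJ)/def2-SVP in the gas phase. The path shows a -25.6 kcal/mol reaction energy in electronic energy between the minima at the two ends of the path at ωB97M-V/def2-TZVP//B3LYP-D3(BJ)/def2-SVP in the gas phase. The two sides show a -28.1 kcal/mol reaction energy in electronic energy between the separate, relaxed molecules of the two sides at ωB97M-V/def2-TZVP//B3LYP-D3(BJ)/def2-SVP in the gas phase. The blind forecast of -18.0 kcal/mol for the reaction energy in electronic energy between the separate, relaxed molecules of the two sides at ωB97M-V/def2-TZVP//B3LYP-D3(BJ)/def2-SVP in the gas phase lies 10.1 kcal/mol over the calculated value.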